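`C[C:4](=O)[C@@H:3](C)[C:6](O)=[CH2:2]`

Read the drawing first and trust nothing else. C3 carries a methyl group, a hydrogen and the acetyl carbon C4, while its neighbour C6 carries a hydroxyl group and a double bond to the methylene end C2. The reaction as drawn is `C[C:4](=O)[C@@H:3](C)[C:6](O)=[CH2:2]>>C[C:4](=O)[CH2:2]/[C:6](O)=[CH:3]\C`. C4 keeps its oxygen and its methyl group. The C4-C2 bond forms and the C3-C4 bond breaks. In the same step C3-C6 rises to a double bond and C6-C2 drops to a single bond.

The forecaster pictured C4 bridging C3 and C2 in a four-membered arrangement at the saddle point. It reasoned that C4 could not stay bonded to both C3 and C2 at once. It reasoned that the hydroxyl group on C6 would push density into C2 and that the carbonyl oxygen on C4 would accept density. Even with that help the forecaster expected the shift to be demanding. It reasoned that the bond to break would be a full single bond to the more substituted carbon and that the bond to form would reach a methylene end; it therefore expected C3-C4 to change ahead of C4-C2. The forecaster judged that a step releasing energy through a high saddle point would have a central transition state. The forecaster concluded that the path would run in one stage through one transition state.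

Now to the calculation. What follows is electronic energy at B3LYP-D3(BJ)/def2-SVP in the gas phase wherever nothing else is named, with each barrier counted from the minimum at the reactant end of the path. Further, by bond order is meant the Wiberg bond order in the IAO basis, by charge the IAO charge.

How long are C4-C2 and C3-C4 on the way up? At 3% of the stretch of the path in which the bonds change the electronic energy at B3LYP-D3(BJ)/def2-SVP in the gas phase is 18.0 kcal/mol above the minimum at the reactant end of the path, with C4-C2 at 2.45 Å (bond order 0.08), C3-C4 at 1.62 Å (0.88).

Where does the transition state lie? The transition state lies at 49% of the stretch of the path in which the bonds change. The blind forecast that the transition state would be central holds: judged by how far the bond changes have come, the transition state is central.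

How high is that saddle point? The calculation finds a 52.3 kcal/mol barrier in electronic energy above the minimum at the reactant end of the path at B3LYP-D3(BJ)/def2-SVP in the gas phase. Beside it stands a 56.5 kcal/mol barrier in electronic energy above the minimum at the reactant end of the path at ωB97M-V/def2-TZVP//B3LYP-D3(BJ)/def2-SVP in the gas phase. On the height of the climb, the blind forecast of 36.0 kcal/mol for the barrier in electronic energy above the minimum at the reactant end of the path at B3LYP-D3(BJ)/def2-SVP in the gas phase was 16.3 kcal/mol too low.

Which of C3-C4 and C4-C2 changes ahead of the other? The blind forecast that C3-C4 would change before C4-C2 along the path has the numbers leaning for it: the bond orders put C3-C4 ahead, though the lead is not wide enough on every measure for a firm call. As for the number of stages, the forecast that the path would run in one stage holds: along the path the bonds change in one stage.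

What do C4-C2 and C3-C4 show on the far side of the transition state? At 51% of the stretch of the path in which the bonds change the electronic energy at B3LYP-D3(BJ)/def2-SVP in the gas phase is 52.3 kcal/mol above the minimum at the reactant end of the path, with C4-C2 at 2.03 Å (bond order 0.46), C3-C4 at 2.07 Å (0.41).

At 51% of that stretch the path is not yet at its end: the energy there lies 55.5 kcal/mol above the minimum at the product end of the path. The step comes with a -3.2 kcal/mol reaction energy in electronic energy between the minima at the two ends of the path at B3LYP-D3(BJ)/def2-SVP in the gas phase.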